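Which bonds change in `[CH:1]#[N+:8][CH2-:5].CS(=O)(=O)/[CH:6]=[CH:4]/C>>CS(=O)(=O)[C@@H:6]1[CH:1]=[N:8][CH2:5][C@H:4]1C`, and what sits on each reacting atom on the two sides?

Two bonds have to be made, C1-C6 and C5-C4, and no pair of atoms bonded on the left comes apart. C6-C4 drops to a single bond. The step drawn here, read from left to right, is a 1,3-dipolar cycloaddition of a nitrile ylide to an alkene.

Start with the left side. The ylide is a chain of three heavy atoms: C1 carries one hydrogen and is triple-bonded to N8, which bears the formal positive charge, and N8 is joined to C5, a methylene end with the formal negative charge. The alkene partner is a sulfone: C6 carries one hydrogen and the methylsulfonyl group, C4 carries one hydrogen and a methyl group, and those two groups stand trans across the double bond as drawn.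

On the right stands one neutral molecule, a cyclic imine, and both formal charges are gone. Its five-membered ring is built from C6, C1, N8, C5 and C4. C1 is the imine carbon, bonded to C6 and double-bonded to N8, while C5 is now a ring methylene between N8 and C4. C6 holds the methylsulfonyl group and C4 the methyl group, and each of these two carbons is a stereocentre in the drawing.

One set of geometries, optimised at B3LYP-D3(BJ)/def2-SVP, serves both levels; each reaction energy is taken between the separate, relaxed molecules of the two sides; electronic energies in the gas phase are used throughout. From B3LYP-D3(BJ)/def2-SVP to ωB97M-V/def2-TZVP this step's reaction energy goes from -72.2 kcal/mol to -75.8 kcal/mol: the reaction energy shifts by -3.6 kcal/mol. Among the 262 steps counted for this class, the median shift is -6.6 kcal/mol, with eight of ten between -7.9 kcal/mol and -5.8 kcal/mol; this step, one of those counted, lies over that span. On a further step of the class, take 6.6 kcal/mol off its reaction energy at B3LYP-D3(BJ)/def2-SVP to estimate the one at ωB97M-V/def2-TZVP; 1.3 kcal/mol is the margin, as far as that span reaches from the median; what the margin covers is the shift's spread among the counted steps, not the error of either level. On this step: -72.2 kcal/mol less 6.6 kcal/mol gives -78.8 kcal/mol, against -75.8 kcal/mol at ωB97M-V/def2-TZVP, a gap of 3.0 kcal/mol, outside the margin.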